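`N[C:9](O)=[O:6].[H]/N=[C:7](\C)[CH:1]=C`

Which groups sit on the reacting atoms as drawn? One molecule is carbamic acid: its carbonyl carbon C9 bears an amino group and a hydroxyl group, and O6 is the carbonyl oxygen. The other molecule is an imine: C7 bears a methyl group and the nitrogen, which carries one hydrogen, and C7 is joined to C1, the inner carbon of a vinyl group. The step as drawn is `N[C:9](O)=[O:6].[H]/N=[C:7](\C)[CH:1]=C>>[H]/N=[C:7](/C)[O:6][C:9](N)(O)[CH:1]=C`.

The class of this step gathers steps that start from two molecules, drawn from a public data set and recomputed alike, in each of which, as here, a carbon-carbon bond forms, a carbon-oxygen bond forms, a carbon-carbon bond breaks and a carbon-oxygen double bond becomes a single bond. The class takes in which changing bonds share an atom and leaves out all else in a structure; in size the members go up to 10 non-hydrogen atoms.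

Which bonds change, and between which atoms? C7-C1 breaks and C1-C9 forms in the same step, which takes the vinyl group from C7 to C9. C7-O6 forms, and C9-O6 drops to a single bond. At the saddle point C1, C9, O6 and C7 make up a ring of four atoms.

What is new in the product? O6 now links C7 and C9 through two single bonds. C9 bears the vinyl group beside its amino and hydroxyl groups, and C7 bears O6 where C1 stood.

On geometries from B3LYP-D3(BJ)/def2-SVP throughout: electronic energies in the gas phase, with barriers from the separated molecules. The barrier of this step: 86.0 kcal/mol at B3LYP-D3(BJ)/def2-SVP; 89.8 kcal/mol at ωB97M-V/def2-TZVP; the move, +3.8 kcal/mol. In its class, 73 steps computed alike, the same change comes to +3.8 kcal/mol in the median and to between +2.1 kcal/mol and +5.8 kcal/mol in eight of ten: this step lies inside that span. The barrier at ωB97M-V/def2-TZVP of a next step computed alike is estimated by its barrier at B3LYP-D3(BJ)/def2-SVP with the class's median added, give or take 2.0 kcal/mol: eight of ten or more of the counted steps lay inside. With nothing added this step's barriers at B3LYP-D3(BJ)/def2-SVP and at ωB97M-V/def2-TZVP lie 3.8 kcal/mol apart; adding the median gives 89.8 kcal/mol and leaves 0.0 kcal/mol: within the allowance. This step is itself among the 73 steps counted.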